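`c1cc(ccc1-c1n[c:5]([c:9]([nH:4]1)-[c:6]1[c:1]2cc([nH]c2nc[cH:8]1)-c1ccccc1)-[c:7]1[o:3]ccc1)O`
`c1c(cccc1C#N)NC(Cn1n[cH:16][c:11]([c:12]1-[c:20]1[cH:13]ccc(n1)C)-[c:15]1[cH:10]cnc2[c:14]1[cH:18]ccc2)=O`

The moving part in both of these is a single bond between two aromatic rings: C9-C6 in `c1cc(ccc1-c1n[c:5]([c:9]([nH:4]1)-[c:6]1[c:1]2cc([nH]c2nc[cH:8]1)-c1ccccc1)-[c:7]1[o:3]ccc1)O` (molecule A) and C11-C15 in `c1c(cccc1C#N)NC(Cn1n[cH:16][c:11]([c:12]1-[c:20]1[cH:13]ccc(n1)C)-[c:15]1[cH:10]cnc2[c:14]1[cH:18]ccc2)=O` (molecule B). Each shows the passage of two linked aromatic rings through one plane. Reading the drawings, C9 sits in an imidazole and C11 in a pyrazole, and across each axis the partner is the pyridine ring of a fused pair: C6 in a pyrrolopyridine, C15 in a quinoline. Both geometries and energies are those of a neural network potential, OrbMol v2. Now the flanks of each axis. Of the four atoms beside the axis of molecule A, N4 bears a hydrogen, C5 bears an aryl ring, C8 bears a hydrogen and C1 belongs to a fused ring. Around C11-C15 of molecule B, C12 bears an aryl ring, C16 bears a hydrogen, C14 belongs to a fused ring and C10 bears a hydrogen. Alike at the moving part: each axis has a fused flank and an aryl-bearing flank. Different: the aryl ring is a furan on C5 and a methylpyridine on C12, the ring fused at C1 is a pyrrole while the one fused at C14 is a benzene, and the remaining azole neighbour is a nitrogen in A against a carbon in B.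

Take A first. Going through the plane brings C5 of molecule A past C8 and N4 past C1. At the start the twist about C9-C6 of molecule A is about 40°, at the transition state 3°, at the end about 40°. Watch the furan during the pass: its oxygen O3 is bonded to C7, and H8 sits on C8. Where C5 of molecule A passes C8, O3···H8 closes to 2.38 Å at the saddle. The group joined through C5-C7 of molecule A turns as well. The scale is gas-phase electronic energy, from the first minimum. The profile of A gives a climb of 4.1 kcal/mol to the saddle point for molecule A. Each barrier comes from one starting conformer only. End minus start of molecule A is 0.1 kcal/mol, too little to call one the lower. The potential imitates ωB97M-V with def2-TZVPD.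

Same exercise for B, with the quinoline carrying the pass. At the saddle point C12 of molecule B faces C10 and C16 faces C14. At the saddle point the angle between the two ring planes of molecule B comes to 1°; it is about 55° at the start and about 55° at the end. The dihedral angle C12-C11-C15-C14 of molecule B is -179° at the saddle. The atoms to track are C20, the methylpyridine carbon bonded to C12, then H10 on C10, H16 on C16, and H18 on the benzene ring, one bond along from C14. At the transition state, where C12 of molecule B meets C10, C20···H10 is down to 2.26 Å. Where C16 of molecule B passes C14, H16···H18 closes to 1.74 Å at the saddle point. At the start the angle C12-C11-C15 of molecule B is 128°, at the transition state 126°, at the end 127°. A turn about C20-C12 of molecule B comes with the motion. The profile of B gives a climb of 10.3 kcal/mol to the saddle point for molecule B and a return barrier of molecule B of 9.3 kcal/mol. Counted from the start, the final form of molecule B is 1.0 kcal/mol higher. One saddle point was located per molecule, and others may exist. Now the two side by side, one number against the other. Molecule B has the higher barrier, 6.2 kcal/mol above that of molecule A. Out at the edges of the drawings, A carries a hydroxyphenyl group on its imidazole and a phenyl group on its pyrrole, and B carries a cyanophenyl amide chain on a pyrazole nitrogen. The molecules differ in more than the groups beside the axis.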